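Which bonds have to be made and broken in `c1coc([C:1](c2ccco2)=[CH:9][CH2:4][N:2]=[N+:5]=[N-:6])c1>>c1coc([C:1](c2ccco2)([N:6]=[N+:5]=[N-:2])[CH:9]=[CH2:4])c1`? N6-C1 is the new bond, and N2-C4 is lost.

As drawn, from left to right, this step is a [3,3]-sigmatropic shift of an allylic azide (Winstein rearrangement).

What is the molecule on the left? It has an open chain of three carbons, C1, C9 and C4, with a double bond between C1 and C9. C9 bears one hydrogen. C4 is a methylene carbon and carries the azide group through N2. That group is a row of three nitrogens, N2, N5 and N6, with a formal positive charge on the middle atom N5 and a formal negative charge on the end atom N6.

What stands at C1 on that side? Two furan rings stand there, each joined to it through the ring carbon next to the oxygen, and it bears no hydrogen. A furan ring has five ring atoms, one of them oxygen.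

What is the molecule on the right? It is an isomer of the one on the left, with the azide group on C1, bonded through N6. The row of nitrogens now reads N6, N5, N2, and the formal negative charge stands on the end atom N2, whose one neighbour is N5. C1 has four neighbours: the two ring carbons, N6 and C9.

What becomes of the carbon chain? C9-C1 drops to a single bond, and C4-C9 rises to a double bond. C4 is now a methylene end, with two hydrogens and C9 as its neighbours.

By reaction energy is meant the difference between the reactant and the product, each at its lowest located minimum; only the level of the energy changes: the geometries are those of B3LYP-D3(BJ)/def2-SVP; electronic energies in the gas phase are used throughout. The reaction energy of this step is 9.4 kcal/mol at M06-2X/def2-TZVP, 7.4 kcal/mol at ωB97M-V/def2-TZVP: a shift of -2.0 kcal/mol. Over 108 counted steps of this class, the median shift is -0.7 kcal/mol and eight of ten fall between -1.0 kcal/mol and -0.1 kcal/mol; this step is among those counted and lies under that span. For a further step of this class, its reaction energy at M06-2X/def2-TZVP less 0.7 kcal/mol stands for the one at ωB97M-V/def2-TZVP, with a margin of 0.6 kcal/mol (how far the span above reaches from its median); the margin tells how well the one level can stand in for the other in this class, not how accurate either is. Worked on this step, 9.4 kcal/mol less 0.7 kcal/mol makes 8.7 kcal/mol, where ωB97M-V/def2-TZVP gives 7.4 kcal/mol, 1.3 kcal/mol away, outside the margin.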